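The question is which bonds change between which labelled atoms in `CC[CH:4]=[C:7]=O.BrC=[C:5]=[O:8]>>CC[C@@H:4]1[C:7](=O)[O:8]/[C:5]1=C\Br`, and how high the barrier of this step is. Ethylketene carries an ethyl group and one hydrogen on its terminal carbon C4, which is doubly bonded to the central ketene carbon C7; the other double bond of C7 goes to its carbonyl oxygen. Bromoketene carries a bromine and one hydrogen on its terminal carbon, an unlabelled atom, and that carbon is doubly bonded to the central ketene carbon C5; the other double bond of C5 goes to the oxygen O8. Each molecule is thus an open chain of carbon, carbon and oxygen joined by two double bonds, and neither contains a ring. The step drawn here, read from left to right, is a [2+2] cycloaddition of two ketenes to a 4-alkylidene beta-lactone (the diketene type). Two bonds form between the two molecules. C4-C5 is a new carbon-carbon bond, and it joins the ethyl-bearing carbon of ethylketene to the central carbon of bromoketene. C7-O8 is a new carbon-oxygen bond, and it joins the central carbon of ethylketene to the oxygen of bromoketene. C4-C7 drops to a single bond, and C5-O8 drops to a single bond. The product contains a four-membered ring of C4, C5, O8 and C7. In it C4 bears the ethyl group and the hydrogen and is a stereocentre as drawn, C7 is the lactone carbonyl carbon, O8 is the ring oxygen, and C5 carries the exocyclic double bond to the bromine-bearing carbon. Geometries from B3LYP-D3(BJ)/def2-SVP; on them electronic energies in the gas phase, barriers from the separated molecules. The barrier of this step: 17.2 kcal/mol at B3LYP/def2-SVP; 11.6 kcal/mol at B3LYP-D3(BJ)/def2-SVP; the move, -5.6 kcal/mol. That move has a median of -6.1 kcal/mol in its class (266 steps computed alike) and runs from -7.6 kcal/mol to -4.8 kcal/mol in eight of ten: this step lies inside that span. In eight of ten or more of these steps the class's median, added to the barrier at B3LYP/def2-SVP, gave the barrier at B3LYP-D3(BJ)/def2-SVP to within 1.5 kcal/mol: on a next step of the class computed alike allow for that much. For this step too the sum came within the allowance: 11.1 kcal/mol, 0.5 kcal/mol from its barrier at B3LYP-D3(BJ)/def2-SVP.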